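`CO[C:9]1=[N:4][C@@H:5](c2ccc(C(F)(F)F)cc2)[CH2:7]1`

Note to self on this one, starting from the drawing. C9 carries the methoxy group and is double-bonded to N4. C5 carries one hydrogen and a phenyl ring, and that ring has a trifluoromethyl group para to its link to C5. C7 is a plain methylene bonded to both C5 and C9, so C9, N4, C5 and C7 make up a four-membered ring.

The step as drawn: `CO[C:9]1=[N:4][C@@H:5](c2ccc(C(F)(F)F)cc2)[CH2:7]1>>CO[C:9](/[N:4]=[CH:5]/c1ccc(C(F)(F)F)cc1)=[CH2:7]`

Now go through the two sides atom by atom. The ring is gone on the right: the product is an open chain running C7, C9, N4, C5, with the aryl ring at the C5 end. The methoxy group stays on C9 and the aryl ring stays on C5. C7 keeps both its hydrogens and C5 keeps its one hydrogen. The two structures are isomers, and neither carries a formal charge. So the whole change sits in the bonds among the ring atoms. C7-C5 breaks. C7-C9 rises to a double bond, and C7 is now a methylene end. N4-C5 rises to a double bond. C9-N4 drops to a single bond. The count: one bond breaks, none forms, three change order. C5 is a stereocentre on the left, and on the right it is a double-bonded carbon with one hydrogen, so the stereocentre is lost. In the drawn product, C9 and the aryl ring stand on opposite sides of the N4-C5 double bond.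

How high is the saddle point between these two structures?

No structure was relaxed in a solvent: each number there rests on single points at the gas-phase geometries and is set against the gas phase; energies are electronic, at B3LYP-D3(BJ)/def2-SVP, the barrier counted from the minimum at the reactant end of the path; 0.5 kcal/mol or less counts as about the same.

For opening this ring the calculation finds a barrier of 29.2 kcal/mol in the gas phase.

The bond lost in this step is C7-C5, the ring bond between the methylene carbon and the aryl-bearing carbon.

With the conductor-like model, acetonitrile raises the barrier by 0.8 kcal/mol; toluene raises it by 0.5 kcal/mol: the second counts as about the same as in the gas phase.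

C9 is the one ring carbon bonded to oxygen.

With SMD, acetonitrile raises the barrier by 1.7 kcal/mol; toluene raises it by 1.1 kcal/mol.

N4 has C9 and C5 as its sole neighbours on both sides of the arrow.

For acetonitrile SMD leaves the barrier 0.9 kcal/mol above the conductor-like model's, the larger of the two gaps between the models.

The charges are IAO charges.

The labelled atoms are the methoxy-bearing carbon C9, the nitrogen N4, the aryl-bearing carbon C5 and the methylene carbon C7; at them C7-C5 breaks, C7-C9 rises to a double bond, N4-C5 rises to a double bond, and C9-N4 drops to a single bond.

Signs aside, the labelled atoms bear about as much charge at the transition state as at the reactant end of the path.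

Take 100 steps computed alike whose labelled atoms bear about as much charge, signs aside, at the transition state: acetonitrile in the conductor-like model lowers the barrier in 46 of them, leaves it about the same in 36 and raises it in 18; this step is among the 18 with the higher barrier; in SMD acetonitrile raises this step's barrier.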